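`C[C:7](=[CH2:1])[C:4](C)=[C:2](N)N`

Four carbon atoms, C1, C7, C4 and C2, make up the ring of reacting atoms at the saddle point of this step. In the open-chain reactant `C[C:7](=[CH2:1])[C:4](C)=[C:2](N)N` they stand as a chain. The methylene carbon C1 is doubly bonded to C7, C7 is singly bonded to C4, and C4 is doubly bonded to C2, the carbon that bears both amino groups. C7 and C4 each carry a methyl group. In the product `C[C:7]1=[C:4](C)[C:2](N)(N)[CH2:1]1` the two chain ends are joined. The bond C2-C1 forms. C2-C4 drops to a single bond, C4-C7 rises to a double bond, and C7-C1 drops to a single bond. The result is a four-membered carbocycle with one double bond, its two amino groups now on a saturated carbon. The whole change reads `C[C:7](=[CH2:1])[C:4](C)=[C:2](N)N>>C[C:7]1=[C:4](C)[C:2](N)(N)[CH2:1]1`.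

The saddle point and the minima on both sides of it were optimised at B3LYP-D3(BJ)/def2-SVP in the gas phase. The other two levels considered for this case are single points on those geometries. Two questions are open for a reader who meets a barrier quoted for this ring closure. How high is the barrier at each of the three levels? How much does the number move when the level is changed?

On conventions: unless something else is named, an energy here is an electronic energy at B3LYP-D3(BJ)/def2-SVP in the gas phase, and a barrier is counted from the minimum at the reactant end of the path.

For the height of the climb from the open chain to the saddle point, on the geometries optimised at B3LYP-D3(BJ)/def2-SVP, the saddle point's and those of the minima on both sides, the barrier in electronic energy above the minimum at the reactant end of the path in the gas phase comes to 41.5 kcal/mol at B3LYP/def2-SVP, 42.6 kcal/mol at ωB97M-V/def2-TZVP and 41.7 kcal/mol at B3LYP-D3(BJ)/def2-SVP.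

The reaction energies were treated in the same way. Without the dispersion term, the calculation gives a reaction energy of 11.0 kcal/mol in electronic energy between the minima at the two ends of the path at B3LYP/def2-SVP//B3LYP-D3(BJ)/def2-SVP in the gas phase. With that term included, it gives a reaction energy of 11.9 kcal/mol in electronic energy between the minima at the two ends of the path at B3LYP-D3(BJ)/def2-SVP in the gas phase. The third functional, with its own basis set, gives a reaction energy of 7.7 kcal/mol in electronic energy between the minima at the two ends of the path at ωB97M-V/def2-TZVP//B3LYP-D3(BJ)/def2-SVP in the gas phase.

There remain the shifts of the barrier against the level of the geometries, taken in the same order. As for the dispersion correction, at B3LYP-D3(BJ)/def2-SVP, in electronic energy, the D3(BJ) dispersion term moves the barrier, counted from the minimum at the reactant end of the path, by 0.1 kcal/mol, which counts as about the same. As for the change of functional and basis set, going from B3LYP-D3(BJ)/def2-SVP to ωB97M-V/def2-TZVP//B3LYP-D3(BJ)/def2-SVP, in electronic energy in the gas phase, moves the barrier, counted from the minimum at the reactant end of the path, by 1.0 kcal/mol, which counts as about the same.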